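A: On seeing the structures, the forecaster thought of a shift of the formyl group from carbon to nitrogen. The reactant is `[H]/N=C(NC)/C(C=O)=N\[H]`, and in the product `[H]/N=C(/[C-]=[NH+]/C=O)NC` the formyl carbon sits on the neighbouring nitrogen.

B: Give me the labels.

A: With labels the step is `[H]/N=C(NC)/[C:8](=[N:4]\[H])[CH:2]=O>>[H]/N=C(NC)/[C-:8]=[NH+:4]/[CH:2]=O`. C8-C2 breaks and C2-N4 forms. C8, N4 and C2 make up a ring of three atoms at the saddle point. As drawn, C8 ends with a formal negative charge and N4 with a formal positive one.

B: How did the forecaster picture the saddle point?

A: The forecaster pictured C2 bridging C8 and N4, bonded in part to both. It reasoned that a product with such a carbon would be much poorer in stability than the conjugated reactant. From that the forecaster concluded that the transition state should come late and look like the product.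

B: And the two distances?

A: The forecaster expected the new bond from C2 to N4 to be close to its final length. It thought that the amide-like character of the acylated nitrogen would help that bond along. The old bond from C8 to C2 was expected to be stretched a good deal yet still within bridging reach.

B: What of the height of the barrier?

A: The forecaster reasoned that a migration with a carbene-like endpoint should demand a large activation. It thought that the energy cost of the product would push the barrier up further.

B: Then geometry to begin with. Where does the migrating carbon start and where does it end?

A: The calculation gives C8-C2 at 1.50 Å at the reactant end of the path, and for the finished bond it gives C2-N4 at 1.41 Å at the product end of the path.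

B: And the forming bond at the saddle point?

A: There the calculation finds C2-N4 at 1.58 Å at the transition state. On this length, the forecast of 1.70 Å for C2-N4 was 0.12 Å too long, which counts as a hit.

B: The breaking bond?

A: The same structure has C8-C2 at 1.73 Å. On this length, the forecast of 2.05 Å for C8-C2 was 0.32 Å too long.

B: Is that structure a proper saddle point, and what moves in its mode?

A: The calculation gives a single imaginary frequency of 417i cm-1. Within that mode, of the stretching of the two forming and breaking bonds in the imaginary mode, C8-C2 makes up 52%, and of the stretching of the two forming and breaking bonds in the imaginary mode, C2-N4 makes up 48%.

B: Lengths are one yardstick. What do the bond orders say?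

A: A word on definitions: the bond orders are of Wiberg's kind, in the IAO basis and the charges are IAO charges, at B3LYP-D3(BJ)/def2-SVP. The calculation gives C2-N4 with a bond order of 0.68 at the transition state and C8-C2 with a bond order of 0.59. The third edge of the ring is C8-N4 with a bond order of 1.67.

B: How far along is each bond, then?

A: By these bond orders, C2-N4 stands at 64% of its change in bond order, while C8-C2 stands at 42% of its change in bond order. In the calculation, at the transition state, C2-N4 is further along than C8-C2. It also gives a synchronicity of 0.80 at the transition state, and the path runs in one stage.

B: Do the charges on the three ring atoms move?

A: For the carbon left behind the calculation gives a charge of 0.09 e on C8 at the reactant end of the path and a charge of 0.00 e on C8 at the transition state. The nitrogen carries a charge of -0.36 e on N4 at the reactant end of the path and a charge of -0.25 e on N4 at the transition state. The formyl carbon carries a charge of 0.25 e on C2 at the reactant end of the path and a charge of 0.28 e on C2 at the transition state.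

B: And where on the path does the saddle point lie?

A: Averaged over both bonds, the two forming and breaking bonds have made 53% of their change in bond order on average. On the position, the blind forecast that the transition state would be late does not hold: this is a central transition state.

B: Now the energies. By what convention?

A: The convention is this: unless something else is named, an energy here is an electronic energy at M06-2X/def2-TZVP on geometries from B3LYP-D3(BJ)/def2-SVP in the gas phase, and a barrier is counted from the minimum at the reactant end of the path. Between the two ends the calculation gives a reaction energy of 26.1 kcal/mol in electronic energy between the minima at the two ends of the path at M06-2X/def2-TZVP//B3LYP-D3(BJ)/def2-SVP in the gas phase.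

B: And the climb itself?

A: For the climb the calculation gives a barrier of 56.4 kcal/mol in electronic energy above the minimum at the reactant end of the path at M06-2X/def2-TZVP//B3LYP-D3(BJ)/def2-SVP in the gas phase. On that number, the blind forecast of 44.0 kcal/mol for the barrier in electronic energy above the minimum at the reactant end of the path at M06-2X/def2-TZVP//B3LYP-D3(BJ)/def2-SVP in the gas phase was 12.4 kcal/mol too low.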